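Two bonds have to be made in `CC/[CH:1]=[N+:4](\C)[CH2-:5].CO/[CH:8]=[CH:7]/C>>CC[C@H:1]1[N:4](C)[CH2:5][C@@H:7](C)[C@@H:8]1OC`, C1-C8 and C5-C7, and none has to be broken: C1-N4 drops to a single bond, and C8-C7 drops to a single bond. The step drawn here, read from left to right, is a 1,3-dipolar cycloaddition of an azomethine ylide to an alkene. In the ylide `CC/[CH:1]=[N+:4](\C)[CH2-:5]`, C1 carries the ethyl group and is double-bonded to N4, which carries a methyl group and the formal positive charge; the methylene end C5, bonded to N4, carries the formal negative charge. In the alkene `CO/[CH:8]=[CH:7]/C`, C8 carries the methoxy group, C7 carries a methyl group, and the two atoms share the double bond. The product `CC[C@@H:1]1[C@@H:8](OC)[C@H:7](C)[CH2:5][N:4]1C` holds C1, N4, C5, C7 and C8 in a ring of five atoms, with the ethyl group on C1, a methyl group on N4, a methyl group on C7 and the methoxy group on C8. C1 is thus bonded to C8 and C5 to C7, so each end of the ylide has met one carbon of the alkene. In the product N4 bears no formal charge and is bonded to C1, C5 and its methyl group, while C1, C7 and C8 are stereocentres as drawn. The calculated transition state is endo, the reference group being the methyl group on C7, and in it the reacting atoms form a ring of five atoms.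

What follows is electronic energy at B3LYP-D3(BJ)/def2-SVP in the gas phase, with each barrier counted from the complex of the two partners, wherever nothing else is named. Bond orders are Wiberg bond orders in the IAO basis and charges are IAO charges. The path has a single stage. Where on this path does the transition state lie? The transition state is reached at 40% of the stretch of the path in which the bonds change. The atoms to watch are the pair C1 and C8 and the pair C5 and C7: 40% into the stretch of the path in which the bonds change, the electronic energy at B3LYP-D3(BJ)/def2-SVP in the gas phase stands at 7.5 kcal/mol above the complex of the two partners; C1-C8 is 2.41 Å long (bond order 0.26), C5-C7 is 2.43 Å long (0.28). How high is the climb to this saddle point? The calculation gives a barrier of 7.5 kcal/mol at B3LYP-D3(BJ)/def2-SVP in the gas phase, in electronic energy, above the complex of the two partners. Beside it stands a barrier of 9.5 kcal/mol at ωB97M-V/def2-TZVP//B3LYP-D3(BJ)/def2-SVP in the gas phase, in electronic energy, above the complex of the two partners. How far have the two forming bonds come at the transition state? The two forming bonds have made 28% of their change in bond order at the transition state, on average: by that measure (under 40% early, over 60% late) it is early; where it lies on the way, in per cent of the stretch, is another measure. The next place to look is again at C1-C8 and C5-C7: 75% into the stretch of the path in which the bonds change, the electronic energy at B3LYP-D3(BJ)/def2-SVP in the gas phase stands at 12.8 kcal/mol below the complex of the two partners; C1-C8 is 2.00 Å long (bond order 0.72), C5-C7 is 1.95 Å long (0.78). At 75% of that stretch the path is not yet at its end: the energy there lies 40.4 kcal/mol above the minimum at the product end of the path. The step comes out with a -53.2 kcal/mol reaction energy at B3LYP-D3(BJ)/def2-SVP in the gas phase, in electronic energy, between the minima at the two ends of the path.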